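`CN(C)C(=O)[N-:9]/[N+:4](C)=[N:6]/C.Br[C:7]#[CH:5]`

The ring of atoms in which the bonds change has five members at the saddle point, N9, N4, N6, C5 and C7, and the reaction that builds it is `CN(C)C(=O)[N-:9]/[N+:4](C)=[N:6]/C.Br[C:7]#[CH:5]>>CN(C)C(=O)[N:9]1[N:4](C)[N:6](C)[CH:5]=[C:7]1Br`.

Start with `C/[N:6]=[N+:4](\C)[N-:9]C(=O)N(C)C`. It holds a chain of three nitrogens in a row, N9, N4 and N6. N9 carries the formal negative charge and the dimethylcarbamoyl group. N4 carries the formal positive charge and a methyl group. N6 is joined to N4 by a double bond and carries a methyl group of its own. The two ends of the chain are N9 and N6.

The other partner, `[CH:5]#[C:7]Br`, is a two-carbon alkyne: C7 bears the bromine and C5 bears a hydrogen.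

Now read across the arrow to `CN(C)C(=O)[N:9]1[C:7](Br)=[CH:5][N:6](C)[N:4]1C`. N6 is bonded to C5 and N9 is bonded to C7: each end of the chain has taken one alkyne carbon. Two new bonds form, N6-C5 and N9-C7, in the same step. The bromine on C7 now stands next to N9, the nitrogen with the dimethylcarbamoyl group, and the hydrogen on C5 stands next to N6, a nitrogen with a methyl group. N6-N4 drops to a single bond. C5-C7 drops from a triple to a double bond, the one double bond in the new ring. The product is drawn with no formal charges, and it is a five-membered ring with three nitrogens side by side and two carbons.

How high is the pass over this one step?

No structure was relaxed in a solvent: each number there rests on single points at the gas-phase geometries and is set against the gas phase; energies are electronic, at B3LYP-D3(BJ)/def2-SVP, the barrier counted from the complex of the two partners; 0.5 kcal/mol or less counts as about the same.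

For the closing of this ring the calculation gives a barrier of 15.0 kcal/mol in the gas phase.

The dimethylcarbamoyl group is drawn the same on both sides of the arrow.

For acetonitrile, the conductor-like model raises the barrier by 2.5 kcal/mol; SMD raises it by 1.5 kcal/mol.

For toluene, the conductor-like model raises the barrier by 1.4 kcal/mol; SMD leaves it unchanged to the tenth of a kcal/mol: the second counts as about the same as in the gas phase.

The carbon-bromine bond on C7 is also drawn the same on both sides of the arrow.

In the conductor-like model the barrier comes out 1.1 kcal/mol higher in acetonitrile than in toluene.

The charges are IAO charges.

The labelled atoms are the three nitrogens N9, N4 and N6 of the chain and the two alkyne carbons C5 and C7, and at them N6-C5 and N9-C7 form, N6-N4 drops to a single bond and C5-C7 drops to a double bond.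

The labelled atoms bear 0.20 e less charge, whatever its sign, at the transition state than at the reactant end of the path.

Take 100 steps computed alike whose labelled atoms bear over 0.10 e less charge, signs aside, at the transition state: acetonitrile in the conductor-like model lowers the barrier in 31 of them, leaves it about the same in 35 and raises it in 34; this step is among the 34 with the higher barrier; in SMD acetonitrile raises this step's barrier.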